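`C/[N+:7]([O-:9])=[CH:4]/c1cccc(Cl)c1.C/[CH:8]=[CH:3]\C=O`

I start with what is drawn. C4 carries a meta-chlorophenyl ring and a double bond to N7. N7 carries a methyl group and O9, and it bears the positive charge while O9 bears the negative one. In the other molecule, C3 bears the formyl group and C8 bears a methyl group. I write the step out: `C/[N+:7]([O-:9])=[CH:4]/c1cccc(Cl)c1.C/[CH:8]=[CH:3]\C=O>>C[N:7]1[O:9][C@H:3](C=O)[C@H:8](C)[C@@H:4]1c1cccc(Cl)c1`.

The step drawn here, read from left to right, is a 1,3-dipolar cycloaddition of a nitrone to an alkene.

I read the changes off the drawing. C4-C8 forms, and O9-C3 forms. C4-N7 drops to a single bond, and so does C8-C3. The product ring has five atoms: N7, O9, C3, C8 and C4. The transition state is exo, with the formyl group s-cis to the reacting C8-C3 double bond.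

Before any number, I set down what a blind forecaster made of these structures. The forecaster reasoned that the step would pay for giving up part of the aryl conjugation in the nitrone. The methyl group on C8 should add to the barrier as well. The forecaster expected energy to be released, because two pi bonds would become two sigma bonds. The lost conjugation in both partners and the new ring should take some of that back.

Now I fix the convention: here the level is ωB97M-V/def2-TZVP//B3LYP-D3(BJ)/def2-SVP in the gas phase, energies are told in electronic energy and a barrier is measured from the separated molecules, save where something else is named. I begin with the bare saddle point. It lies at a 15.2 kcal/mol barrier at ωB97M-V/def2-TZVP//B3LYP-D3(BJ)/def2-SVP in the gas phase, in electronic energy, above the separated molecules.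

The blind forecast of 13.5 kcal/mol for the barrier in electronic energy above the separated molecules at ωB97M-V/def2-TZVP//B3LYP-D3(BJ)/def2-SVP in the gas phase turned out 1.7 kcal/mol too low, which counts as a hit.

I go on, one kind of energy at a time. The calculation next has a 16.6 kcal/mol barrier at ωB97M-V/def2-TZVP//B3LYP-D3(BJ)/def2-SVP in the gas phase, in electronic energy with zero-point energy, above the separated molecules. After that stands a 15.9 kcal/mol barrier at ωB97M-V/def2-TZVP//B3LYP-D3(BJ)/def2-SVP in the gas phase, in enthalpy, above the separated molecules. Then I reach a 30.4 kcal/mol barrier at ωB97M-V/def2-TZVP//B3LYP-D3(BJ)/def2-SVP in the gas phase, in free energy (harmonic, 1 atm), above the separated molecules. Beside it stands a 31.0 kcal/mol barrier at ωB97M-V/def2-TZVP//B3LYP-D3(BJ)/def2-SVP in the gas phase, in free energy (low modes after Grimme, 1 atm), above the separated molecules.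

The standard state says at which pressure or concentration a free energy counts each molecule, and for dissolved molecules that is a fixed molar concentration in place of a fixed gas pressure. The change of standard state leaves me with a 28.5 kcal/mol barrier at ωB97M-V/def2-TZVP//B3LYP-D3(BJ)/def2-SVP in the gas phase, in free energy (harmonic, 1 M), above the separated molecules. Its partner is a 29.1 kcal/mol barrier at ωB97M-V/def2-TZVP//B3LYP-D3(BJ)/def2-SVP in the gas phase, in free energy (low modes after Grimme, 1 M), above the separated molecules.

Now I move the zero. The calculation then has a 22.7 kcal/mol barrier at ωB97M-V/def2-TZVP//B3LYP-D3(BJ)/def2-SVP in the gas phase, in electronic energy, above the complex of the two partners. The same saddle point also carries a 24.7 kcal/mol barrier at ωB97M-V/def2-TZVP//B3LYP-D3(BJ)/def2-SVP in the gas phase, in free energy (low modes after Grimme, 1 atm), above the complex of the two partners.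

I check the gap between the two zeros once more. Counted from the complex of the two partners the barrier in electronic energy at B3LYP-D3(BJ)/def2-SVP in the gas phase is 9.2 kcal/mol higher than counted from the separated molecules. One caution: in a basis of this size each partner borrows the other's basis functions once the two are close, which lowers the complex and the transition state by a few kcal/mol against the separated molecules (basis-set superposition).

Where does the step lead? The path ends with a -19.8 kcal/mol reaction energy at ωB97M-V/def2-TZVP//B3LYP-D3(BJ)/def2-SVP in the gas phase, in electronic energy, between the minima at the two ends of the path. I also note a -10.0 kcal/mol reaction energy at B3LYP-D3(BJ)/def2-SVP in the gas phase, in electronic energy, between the minima at the two ends of the path. I then reach a -29.9 kcal/mol reaction energy at ωB97M-V/def2-TZVP//B3LYP-D3(BJ)/def2-SVP in the gas phase, in electronic energy, between the separate, relaxed molecules of the two sides.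

The blind forecast of -22.0 kcal/mol for the reaction energy in electronic energy between the separate, relaxed molecules of the two sides at ωB97M-V/def2-TZVP//B3LYP-D3(BJ)/def2-SVP in the gas phase turned out 7.9 kcal/mol too high.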